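Student: When someone quotes the barrier of this cycloaddition, which number do they mean?

Tutor: Let us start with the structures as drawn. The first molecule, `[CH2:4]=[C:9]1CC[C:7]1=[CH2:6]`, is a four-membered carbon ring in which two neighbouring ring carbons, C7 and C9, each carry a methylene group outside the ring, C6 on C7 and C4 on C9. The second molecule, `[CH2:3]=[CH:8]C(=O)C(F)(F)F`, is a vinyl group, C8 and C3, with C8 bonded to a carbonyl carbon that bears a trifluoromethyl group. Two bonds form: C4-C3 closes and C6-C8 closes. C4-C9 drops to a single bond, C7-C6 drops to a single bond, and C3-C8 drops to a single bond, while C9-C7 rises to a double bond. The product is `O=C([C@H]1CCC2=C(CC2)C1)C(F)(F)F`, where a new six-membered ring shares two carbons with the old four-membered one.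

Now a forecast from the structures alone. The forecaster reasoned that the trifluoromethyl ketone lowers the empty orbital of the vinyl partner, and it thought that the other partner would pair well with it. The climb to the saddle point was therefore expected to be an easy one. The forecaster argued that two methylene groups outside a small ring should be eager to react. It expected the trade of two such double bonds for one ring double bond and two new single bonds to release more energy than an ordinary cycloaddition would.

One convention before any energy: unless something else is named, an energy here is an electronic energy at ωB97M-V/def2-TZVP on geometries from B3LYP-D3(BJ)/def2-SVP in the gas phase, and a barrier is counted from the separated molecules. For the endo saddle point the calculation finds a 9.7 kcal/mol barrier in electronic energy above the separated molecules at ωB97M-V/def2-TZVP//B3LYP-D3(BJ)/def2-SVP in the gas phase. On the height of that climb, the blind forecast of 14.0 kcal/mol for the barrier in electronic energy above the separated molecules at ωB97M-V/def2-TZVP//B3LYP-D3(BJ)/def2-SVP in the gas phase lies 4.3 kcal/mol over the calculated value. The step as a whole has a reaction energy in electronic energy between the separate, relaxed molecules of the two sides at ωB97M-V/def2-TZVP//B3LYP-D3(BJ)/def2-SVP in the gas phase that comes to -45.2 kcal/mol. The blind forecast of -40.0 kcal/mol for the reaction energy in electronic energy between the separate, relaxed molecules of the two sides at ωB97M-V/def2-TZVP//B3LYP-D3(BJ)/def2-SVP in the gas phase lies 5.2 kcal/mol over the calculated value.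

The same saddle point carries other numbers as well. With vibrations in their ground state counted in, one gets an 11.8 kcal/mol barrier in electronic energy with zero-point energy above the separated molecules at ωB97M-V/def2-TZVP//B3LYP-D3(BJ)/def2-SVP in the gas phase. The enthalpy of activation is the enthalpy of the saddle point minus that of the starting molecules, with zero-point and thermal terms included on both sides. Here it is a 10.9 kcal/mol barrier in enthalpy above the separated molecules at ωB97M-V/def2-TZVP//B3LYP-D3(BJ)/def2-SVP in the gas phase. The next kind of energy yields a 25.8 kcal/mol barrier in free energy (harmonic, 1 atm) above the separated molecules at ωB97M-V/def2-TZVP//B3LYP-D3(BJ)/def2-SVP in the gas phase. Treating the low modes differently leaves a 25.9 kcal/mol barrier in free energy (low modes after Grimme, 1 atm) above the separated molecules at ωB97M-V/def2-TZVP//B3LYP-D3(BJ)/def2-SVP in the gas phase. Changing the standard state as well leads to a 24.0 kcal/mol barrier in free energy (low modes after Grimme, 1 M) above the separated molecules at ωB97M-V/def2-TZVP//B3LYP-D3(BJ)/def2-SVP in the gas phase.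

Next, the level of theory: keeping the structures of the saddle point and of the minima on both sides as B3LYP-D3(BJ)/def2-SVP gave them, the barrier in electronic energy above the separated molecules in the gas phase is 1.2 kcal/mol at B3LYP-D3(BJ)/def2-SVP, 3.0 kcal/mol at PBE0-D3(BJ)/def2-TZVP, 7.6 kcal/mol at ωB97X-D/6-311+G(d,p), 9.7 kcal/mol at ωB97X-D/def2-TZVP and 9.7 kcal/mol at ωB97M-V/def2-TZVP. Measured against the geometry's own level, going from B3LYP-D3(BJ)/def2-SVP to ωB97X-D/def2-TZVP//B3LYP-D3(BJ)/def2-SVP, in electronic energy in the gas phase, raises the barrier, counted from the separated molecules, by 8.5 kcal/mol. As for a surrounding medium, going from the gas phase to the SMD (solvation model based on density) continuum model of acetonitrile at B3LYP-D3(BJ)/def2-SVP, in electronic energy, moves the barrier, counted from the separated molecules, by 0.6 kcal/mol, which counts as about the same. For the other solvent model, going from the gas phase to the SMD (solvation model based on density) continuum model of toluene at B3LYP-D3(BJ)/def2-SVP, in electronic energy, moves the barrier, counted from the separated molecules, by 0.1 kcal/mol, which counts as about the same.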